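`C[C:3]1=[C:6](c2ccncc2)[CH2:9][S:1](=O)(=O)[CH2:2]1>>C[C:3]([C:6](c1ccncc1)=[CH2:9])=[CH2:2].O=[S:1]=O`

`C[C:3]1=[C:6](F)[CH2:9][S:1](=O)(=O)[CH2:2]1>>C[C:3]([C:6](F)=[CH2:9])=[CH2:2].O=[S:1]=O`

The two reactions drawn here belong to one class: read from left to right, each is a cheletropic loss of sulfur dioxide from a 3-sulfolene to a diene.

The 4-pyridyl member carries a 4-pyridyl ring on C6, attached through the ring carbon opposite its nitrogen, and the fluoro member carries a fluorine atom on that same carbon; that is the one change between the two structures. Each starting material is a five-membered ring of four carbons and one sulfur, and the sulfur bears two oxygens. Going round the ring, S1 is bonded to C2, C2 to C3, C3 to C6 by the double bond, C6 to C9, and C9 back to S1. A methyl group stands on C3. In both members, C9-S1 and C2-S1 break, and no new bond forms between atoms that were apart. In the same step, C9-C6 rises to a double bond, C3-C2 rises to a double bond, and C6-C3 drops to a single bond. The changed group is therefore on neither carbon attached to sulfur; its carbon, C6, is next to C9, one of the two carbons that part from S1. The products are sulfur dioxide, holding S1 and its two oxygens, and an open-chain diene with methylene ends at C2 and C9, still bearing the methyl group on C3 and the changed group on C6.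

Both media are asked on one set of geometries, optimised in the gas phase; the barriers are told in electronic energy, all of them at B3LYP-D3(BJ)/def2-SVP; both members' barriers are counted from the reactant at its lowest located minimum; two barriers that lie 1.0 kcal/mol or less apart count as too close to call.

The barriers in the gas phase are 20.5 kcal/mol for the 4-pyridyl member and 20.0 kcal/mol for the fluoro member; at 0.5 kcal/mol apart the two are too close to call.

The 4-pyridyl member's barrier stands at 21.9 kcal/mol and the fluoro member's at 20.6 kcal/mol in a conductor-like polarizable continuum model of toluene; the fluoro member's is the lower by 1.3 kcal/mol.

The change from the gas phase to the conductor-like model of toluene moves the 4-pyridyl member's barrier by +1.4 kcal/mol and the fluoro member's by +0.6 kcal/mol; the gap between the two, counted as the fluoro member's barrier less the 4-pyridyl member's, changes from -0.5 kcal/mol to -1.3 kcal/mol, by 0.8 kcal/mol.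

Taking the counted pairs of the class together, 397 pairs of 293 reactions, the median size of a barrier's move is 0.6 kcal/mol, that of a gap's move 0.4 kcal/mol; 0.8 kcal/mol or less holds for eight of ten gaps; where the gap is called in the gas phase, in 225 pairs, the order holds in the conductor-like model of toluene in 197, turns in none and is too close to call in 28; the count holds this pair too.

When a further pair of the class is taken up, what the gap is in the gas phase serves as the estimate in the conductor-like model of toluene, and 0.8 kcal/mol is what eight of ten keep within; against a gap's 0.4 kcal/mol, a barrier's own median move is 0.6 kcal/mol: more, but not twice as much; the 0.8 kcal/mol comes from the spread of the gaps' moves and holds nothing of the error of the continuum model.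

The gap of this pair moves by 0.8 kcal/mol, which lies within the 0.8 kcal/mol of eight in ten; and an order that cannot be called in the gas phase is called in the conductor-like model of toluene: the lower barrier is the fluoro member's.

How often such an estimate holds was counted on some computed cases of the class; for further cases it may hold less often.

The gas-phase barriers are better taken from ωB97M-V/def2-TZVP, which on the same geometries gives 35.0 kcal/mol for the 4-pyridyl member and 33.9 kcal/mol for the fluoro member.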